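`C[C:5]#[N+:6][CH-:7]/[C:8](C)=[C:3](/c1ccco1)[CH3:10]`

What barrier and what reaction energy does the step below have at each level of theory applied to it?

The carbon C5 carries a methyl group and is triply bonded to N6, which bears the positive formal charge. Next to N6 stands C7, with one hydrogen and the negative formal charge. C7 is joined to C8, which carries a methyl group and is double-bonded to C3. C3 carries a furan ring and the methyl carbon C10, and H10 is one of the hydrogens on C10. The reaction as drawn is `C[C:5]#[N+:6][CH-:7]/[C:8](C)=[C:3](/c1ccco1)[CH3:10]>>C/[CH:5]=[N:6]/[CH:7]=[C:8](/C)[C:3](c1ccco1)=[CH2:10]`.

As drawn, from left to right, this step is a [1,6] shift of hydrogen from a methyl group, cis to the dipole on the far carbon of the vinyl group, to the nitrile carbon of a C-vinyl nitrile ylide, giving a 2-azatriene.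

Reading the two sides, H10-C10 breaks and H10-C5 forms in the same step; C10-C3 rises to a double bond, C3-C8 drops to a single bond, C8-C7 rises to a double bond and C5-N6 drops from a triple to a double bond. The saddle point and the minima on both sides were optimised at B3LYP-D3(BJ)/def2-SVP, and each other level is a single point on those structures. How high is the barrier at each level, and by how much does each level differ from the level of the geometry?

Here energies are given in electronic energy at B3LYP-D3(BJ)/def2-SVP in the gas phase and a barrier is counted from the minimum at the reactant end of the path, unless something else is named. For the optimised saddle point the calculation finds a 9.5 kcal/mol barrier at B3LYP-D3(BJ)/def2-SVP in the gas phase, in electronic energy, above the minimum at the reactant end of the path. The next single point gives a 10.5 kcal/mol barrier at B3LYP-D3(BJ)/def2-TZVP//B3LYP-D3(BJ)/def2-SVP in the gas phase, in electronic energy, above the minimum at the reactant end of the path. A further single point on the same structures yields a 12.7 kcal/mol barrier at M06-2X/6-311+G(d,p)//B3LYP-D3(BJ)/def2-SVP in the gas phase, in electronic energy, above the minimum at the reactant end of the path. The step then has a 13.3 kcal/mol barrier at M06-2X/def2-TZVP//B3LYP-D3(BJ)/def2-SVP in the gas phase, in electronic energy, above the minimum at the reactant end of the path. The remaining level assigns it an 8.6 kcal/mol barrier at PBE0-D3(BJ)/def2-TZVP//B3LYP-D3(BJ)/def2-SVP in the gas phase, in electronic energy, above the minimum at the reactant end of the path.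

Now the reaction energies. The step has a reaction energy of -20.1 kcal/mol at B3LYP-D3(BJ)/def2-SVP in the gas phase, in electronic energy, between the minima at the two ends of the path. The first single point gives a reaction energy of -21.9 kcal/mol at B3LYP-D3(BJ)/def2-TZVP//B3LYP-D3(BJ)/def2-SVP in the gas phase, in electronic energy, between the minima at the two ends of the path. Next come a reaction energy of -25.2 kcal/mol at M06-2X/6-311+G(d,p)//B3LYP-D3(BJ)/def2-SVP in the gas phase, in electronic energy, between the minima at the two ends of the path and a reaction energy of -24.4 kcal/mol at M06-2X/def2-TZVP//B3LYP-D3(BJ)/def2-SVP in the gas phase, in electronic energy, between the minima at the two ends of the path. The list closes with a reaction energy of -21.7 kcal/mol at PBE0-D3(BJ)/def2-TZVP//B3LYP-D3(BJ)/def2-SVP in the gas phase, in electronic energy, between the minima at the two ends of the path.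

Now the shifts against the level of the geometry, in the same order of levels. To begin with, going from B3LYP-D3(BJ)/def2-SVP to M06-2X/6-311+G(d,p)//B3LYP-D3(BJ)/def2-SVP, in electronic energy in the gas phase, raises the barrier, counted from the minimum at the reactant end of the path, by 3.2 kcal/mol. With the other basis set, going from B3LYP-D3(BJ)/def2-SVP to M06-2X/def2-TZVP//B3LYP-D3(BJ)/def2-SVP, in electronic energy in the gas phase, raises the barrier, counted from the minimum at the reactant end of the path, by 3.8 kcal/mol. For the remaining level, going from B3LYP-D3(BJ)/def2-SVP to PBE0-D3(BJ)/def2-TZVP//B3LYP-D3(BJ)/def2-SVP, in electronic energy in the gas phase, moves the barrier, counted from the minimum at the reactant end of the path, by 0.9 kcal/mol: the two values count as about the same.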